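Six atoms make up the ring in which the bonds change, and the reaction as drawn carries their labels: `Br[c:8]1o[cH:4][cH:3][cH:1]1.FC(F)[CH:6]=[O:2]>>FC(F)[C@H:6]1[C@:8]2(Br)O[C@@H:4]([CH:3]=[CH:1]2)[O:2]1`. On the side of `Br[c:8]1[cH:1][cH:3][cH:4]o1`, the four carbons C8, C1, C3 and C4 run in a chain, the ring oxygen joins C8 to C4, and C8 bears the bromine. On the side of `[O:2]=[CH:6]C(F)F`, C6 and O2 are the doubly bonded pair, and C6 bears the difluoromethyl group. Closing the ring takes two new bonds: C8-C6 forms and C4-O2 forms. In the drawn product, C1-C3 rises to a double bond. C8-C1 drops to a single bond, C3-C4 drops to a single bond and C6-O2 drops to a single bond. The oxygen of the original ring now bridges C8 and C4. The saddle point on this path is the endo one, with difluoromethyl as the reference group. The step drawn here, read from left to right, is a hetero-Diels-Alder reaction of a diene with a heterodienophile.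

How high is the climb to that saddle point? And how far does the answer move with the kind of energy and with the level of the calculation?

Energies are given in electronic energy at ωB97M-V/def2-TZVP//B3LYP-D3(BJ)/def2-SVP in the gas phase and a barrier is counted from the separated molecules, unless something else is named. The step then carries an 18.4 kcal/mol barrier in electronic energy above the separated molecules at ωB97M-V/def2-TZVP//B3LYP-D3(BJ)/def2-SVP in the gas phase. Next comes a 19.9 kcal/mol barrier in electronic energy with zero-point energy above the separated molecules at ωB97M-V/def2-TZVP//B3LYP-D3(BJ)/def2-SVP in the gas phase. For the method of the optimisation itself, at B3LYP-D3(BJ)/def2-SVP in the gas phase, electronic energy with zero-point energy in place of electronic energy raises the barrier, counted from the separated molecules, by 1.5 kcal/mol. Enthalpy brings a 19.0 kcal/mol barrier in enthalpy above the separated molecules at ωB97M-V/def2-TZVP//B3LYP-D3(BJ)/def2-SVP in the gas phase. There, at B3LYP-D3(BJ)/def2-SVP in the gas phase, enthalpy in place of electronic energy moves the barrier, counted from the separated molecules, by 0.6 kcal/mol: the two values count as about the same. Free energy brings a 33.7 kcal/mol barrier in free energy (harmonic, 1 atm) above the separated molecules at ωB97M-V/def2-TZVP//B3LYP-D3(BJ)/def2-SVP in the gas phase. There, at B3LYP-D3(BJ)/def2-SVP in the gas phase, free energy (harmonic, 1 atm) in place of electronic energy raises the barrier, counted from the separated molecules, by 15.3 kcal/mol. Treating the low modes separately brings a 34.0 kcal/mol barrier in free energy (low modes after Grimme, 1 atm) above the separated molecules at ωB97M-V/def2-TZVP//B3LYP-D3(BJ)/def2-SVP in the gas phase.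

The standard state of a free energy for dissolved molecules is the fixed reference concentration to which every species is referred. Changing to that reference brings a 31.8 kcal/mol barrier in free energy (harmonic, 1 M) above the separated molecules at ωB97M-V/def2-TZVP//B3LYP-D3(BJ)/def2-SVP in the gas phase. With the low modes treated as before, the saddle point carries a 32.1 kcal/mol barrier in free energy (low modes after Grimme, 1 M) above the separated molecules at ωB97M-V/def2-TZVP//B3LYP-D3(BJ)/def2-SVP in the gas phase.

What does the level do when the structures stay as they are? One set of structures, the saddle point and the minima on both sides as optimised at B3LYP-D3(BJ)/def2-SVP, gives a barrier in electronic energy above the separated molecules in the gas phase of 16.4 kcal/mol at B3LYP-D3(BJ)/def2-SVP, 22.1 kcal/mol at B3LYP/6-31G(d), 14.8 kcal/mol at B3LYP-D3(BJ)/6-31G(d), 15.0 kcal/mol at M06-2X/6-31G(d) and 18.4 kcal/mol at ωB97M-V/def2-TZVP. Each alternative can also be set against the level of the optimisation. Taking the alternatives in turn, from B3LYP-D3(BJ)/def2-SVP to B3LYP/6-31G(d)//B3LYP-D3(BJ)/def2-SVP the barrier, counted from the separated molecules, rises by 5.7 kcal/mol; both barriers are in electronic energy in the gas phase. Next, from B3LYP-D3(BJ)/def2-SVP to B3LYP-D3(BJ)/6-31G(d)//B3LYP-D3(BJ)/def2-SVP the barrier, counted from the separated molecules, falls by 1.6 kcal/mol; both barriers are in electronic energy in the gas phase. Then from B3LYP-D3(BJ)/def2-SVP to M06-2X/6-31G(d)//B3LYP-D3(BJ)/def2-SVP the barrier, counted from the separated molecules, falls by 1.4 kcal/mol; both barriers are in electronic energy in the gas phase.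

The path closes on a reaction energy that comes to -0.7 kcal/mol in electronic energy between the minima at the two ends of the path at ωB97M-V/def2-TZVP//B3LYP-D3(BJ)/def2-SVP in the gas phase. The calculation also finds a reaction energy that comes to 5.4 kcal/mol in electronic energy between the minima at the two ends of the path at B3LYP-D3(BJ)/def2-SVP in the gas phase.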